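The bonds to make and break sit in `N#Cc1ccc(/[CH:1]=[CH:2]/[CH2:3][O:8][C:7]#[N:9])cc1>>N#Cc1ccc([C@@H:1]([N:9]=[C:7]=[O:8])[CH:2]=[CH2:3])cc1`: N9-C1 forms, O8-C3 breaks. As drawn, from left to right, this step is a [3,3]-sigmatropic rearrangement of an allylic cyanate or thiocyanate to an isocyanate or isothiocyanate. On the reactant side, C1 and C2 are the two alkene carbons, drawn trans, each with one hydrogen. C1 sits directly on the benzene ring, which has a cyano group para to it. C3 is a methylene carbon between C2 and O8, and O8 carries C7, which is triple-bonded to N9. In the product, C1 carries its hydrogen, the benzene ring, C2 and now N9, and the drawing gives it one defined configuration. C2-C1 drops to a single bond and C3-C2 rises to a double bond, leaving C3 as a terminal methylene end. N9-C7 goes from triple to double and C7-O8 rises to a double bond, giving an isocyanate on C1 with O8 as its terminal atom. At the saddle point the reacting atoms C1, C2, C3, O8, C7 and N9 form a ring of six atoms. The barriers told here are electronic energies, all at B3LYP-D3(BJ)/def2-SVP; the structures are the gas-phase ones throughout, and a solvent model is laid on them in single-point calculations; every barrier is taken from the reactant at its lowest located minimum. In a conductor-like polarizable continuum model of acetonitrile this step's barrier is 12.6 kcal/mol; in the SMD (solvation model based on density) continuum model of acetonitrile it is 12.2 kcal/mol; that makes a shift of -0.4 kcal/mol. Among the steps counted for the class, 384 in all, the barrier shifts by a median of -0.7 kcal/mol, in eight of ten steps by -1.3 kcal/mol to -0.3 kcal/mol; this step, itself counted, lies within that span. Where a further step of this class comes in, the barrier in the conductor-like model of acetonitrile less 0.7 kcal/mol serves as the estimate of the one in the SMD model of acetonitrile, in most cases within 0.6 kcal/mol (so far does the span reach from its median); the margin is on the shift alone, not on how true either model is; at 0.6 kcal/mol the margin is over half of the median's 0.7 kcal/mol: the rule says which way the barrier shifts rather than how far. With this step's own numbers the rule reads 12.6 kcal/mol less 0.7 kcal/mol, or 11.9 kcal/mol, and the calculation in the SMD model of acetonitrile has 12.2 kcal/mol; the two lie 0.3 kcal/mol apart, inside the margin; had nothing been taken off, 0.4 kcal/mol would lie between the two.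

How often such an estimate holds was counted on some computed cases of the class; for further cases it may hold less often.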